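I start at the reactant end, with every bond as drawn. One partner is `Br[C:2]#[N+:3][O-:1]`. It is a chain: bromine on C2, then N3, then O1. N3 carries the formal positive charge and O1 the negative one. The other partner is `O=C1CCC[CH:6]=[C:8]1Cl`. It is a six-membered ring with a ketone. The alkene carbon C8 sits next to the carbonyl carbon and bears chlorine. Its alkene neighbour C6 bears a hydrogen.

Now the product, `O=C1CCC[C@H:6]2[O:1][N:3]=[C:2](Br)[C@@:8]12Cl`. I compare atom by atom. C2 is joined to C8. O1 is joined to C6. So C2-C8 forms and O1-C6 forms. That closes a new ring through O1, N3, C2, C8 and C6, fused to the carbocycle. I check the rest. C2-N3 was drawn triple and is now drawn double. C8-C6 drops to a single bond. Bromine stays on C2 and chlorine stays on C8. At the transition state the reacting atoms form a ring of five atoms.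

What is open? How high is the barrier? Where on the path does the transition state lie? Which of the two new bonds has come further there? Does the path pause anywhere between the two ends?

I need conventions for what comes next. For anything about bonding, the bond orders are of Wiberg's kind, in the IAO basis and the charges are IAO charges. For energies, unless something else is named, an energy here is an electronic energy at B3LYP-D3(BJ)/def2-SVP in the gas phase, and a barrier is counted from the complex of the two partners.

I walk forward. I watch the two gaps between the partners, carbon to carbon and oxygen to carbon. In the calculation, 24% into the stretch of the path in which the bonds change, the electronic energy at B3LYP-D3(BJ)/def2-SVP in the gas phase stands at 12.7 kcal/mol above the complex of the two partners; C2-C8 is 2.39 Å long (bond order 0.15), O1-C6 is 2.31 Å long (0.17).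

Next I look for the top. The computed path shows that the transition state lies at 34% of the stretch of the path in which the bonds change. The climb to it comes out as a 13.8 kcal/mol barrier in electronic energy above the complex of the two partners at B3LYP-D3(BJ)/def2-SVP in the gas phase. A single-point energy on the same geometry gives a 16.2 kcal/mol barrier in electronic energy above the complex of the two partners at ωB97M-V/def2-TZVP//B3LYP-D3(BJ)/def2-SVP in the gas phase.

How is that place on the path to be called? Here judged by how far the bond changes have come, the transition state is early.

Now the two new bonds at the top. Is one of them further along than the other? By the computed bond orders, O1-C6 and C2-C8 are about equally far along at the transition state.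

I also want each bond's own midpoint. For the carbon-carbon contact, C2-C8 is half changed at 53% of the stretch of the path in which the bonds change. For the oxygen-carbon contact, O1-C6 is half changed at 52% of that stretch.

Is there a stop on the way? As for the profile, the path has a single stage.

Last, I go to the product end. There I look at the same two distances, now inside the new ring, and at the energy. Close to the end of the path, 97% into the stretch of the path in which the bonds change, the electronic energy at B3LYP-D3(BJ)/def2-SVP in the gas phase stands at 26.7 kcal/mol below the complex of the two partners; C2-C8 is 1.59 Å long (bond order 0.92), O1-C6 is 1.60 Å long (0.83).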